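Look first at what the forecaster had in hand: the structures, the list of bonds that change, the level, the medium and the question asked. It saw no energy, no length and no other number from the calculation. Here is what you would have seen too, with the reacting atoms labelled: `O=C(C(F)(F)F)[C:4]1=[CH:8][CH2:1][S:2](=O)(=O)[CH2:7]1>>O=C(C(F)(F)F)[C:4]([CH:8]=[CH2:1])=[CH2:7].O=[S:2]=O`. The step drawn here, read from left to right, is a cheletropic loss of sulfur dioxide from a 3-sulfolene to a diene.

What do you see on the left? You see a ring of five atoms. Walk round it: C4 is double-bonded to C8, C8 is joined to C1, C1 to S2, S2 to C7, and C7 back to C4. S2 carries two oxygens, and C4 carries the trifluoroacetyl group. On the way to the right, C1-S2 and C7-S2 break. C1-C8 rises to a double bond, C4-C7 rises to a double bond, and C8-C4 drops to a single bond.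

How high should the barrier be? The forecaster reasoned that the cost would lie mainly in stretching two strong single bonds at once. It expected the conjugation developing in the diene to repay only part of that cost. It thought that the trifluoroacetyl group would lower the barrier slightly by conjugating with the growing diene. It also argued that this group would make the carbon framework reluctant to accept partial positive character.

Which bond should stretch further? The forecaster reasoned that positive character on C7 would be costly since C7 is attached to the acyl-bearing C4. It expected C1-S2 to be the longer of the two bonds at the transition state, and it expected C7-S2 to be the shorter. Where should the saddle point lie? The forecaster pictured both bonds stretched and the diene only partly formed, and it expected the transition state in the middle of the path.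

Now turn to the optimised structures. For the bond at C1, the calculation shows C1-S2 at 1.85 Å at the reactant end of the path and C1-S2 at 2.44 Å at the transition state. The forecast of 2.45 Å for C1-S2 was 0.01 Å too long, which counts as a hit. The other bond to sulfur shows C7-S2 at 1.84 Å at the reactant end of the path and C7-S2 at 2.23 Å at the transition state. The forecast of 2.28 Å for C7-S2 was 0.05 Å too long, which counts as a hit. Set the two side by side: C1-S2 at the transition state, 2.44 Å, is longer than C7-S2, 2.23 Å.

What motion carries the molecule over the top? The saddle point has a single imaginary frequency of 294i cm-1. C1-S2 makes up 45% of the stretching of the two breaking bonds in the imaginary mode, and C7-S2 makes up 55% of the stretching of the two breaking bonds in the imaginary mode. The path has a single stage.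

Next you need a scale for bonding. The bond orders are of Wiberg's kind, in the IAO basis and the charges are IAO charges, at B3LYP-D3(BJ)/def2-SVP. The two breaking bonds carry a bond order of 0.28 for C1-S2 at the transition state and a bond order of 0.39 for C7-S2. The carbon chain of the coming diene carries a bond order of 1.47 for C1-C8, a bond order of 1.32 for C4-C7 and a bond order of 1.38 for C8-C4. How far has each breaking bond come? C1-S2 stands at 65% of its change in bond order, and C7-S2 stands at 48% of its change in bond order. At the transition state, C7-S2 is less advanced than C1-S2. On average the two breaking bonds stand at 56% of their change in bond order at the transition state. On the place of the saddle point along the path, the blind forecast that the transition state would be central holds: the saddle point is central.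

That leaves the energies. The level is PBE0-D3(BJ)/def2-TZVP//B3LYP-D3(BJ)/def2-SVP in the gas phase and the energies are given in free energy (low modes after Grimme, 1 atm), unless something else is named; a barrier is counted from the reactant at its lowest located minimum. The step as a whole carries a reaction energy in free energy (low modes after Grimme, 1 atm) between the separate, relaxed molecules of the two sides at PBE0-D3(BJ)/def2-TZVP//B3LYP-D3(BJ)/def2-SVP in the gas phase that comes to 9.4 kcal/mol.

What does a continuum medium do to the climb? Going from the gas phase to the SMD (solvation model based on density) continuum model of toluene at B3LYP-D3(BJ)/def2-SVP, in electronic energy, raises the barrier, counted from the reactant at its lowest located minimum, by 1.2 kcal/mol. Going from the gas phase to the SMD (solvation model based on density) continuum model of acetonitrile at B3LYP-D3(BJ)/def2-SVP, in electronic energy, raises the barrier, counted from the reactant at its lowest located minimum, by 2.2 kcal/mol.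

And across the methods? The barrier in free energy (low modes after Grimme, 1 atm) above the reactant at its lowest located minimum in the gas phase, always with the saddle point and the minima on both sides as optimised at B3LYP-D3(BJ)/def2-SVP, comes to 16.7 kcal/mol at B3LYP-D3(BJ)/def2-SVP, 19.6 kcal/mol at B3LYP/6-31G(d), 26.8 kcal/mol at M06-2X/6-31G(d), 25.8 kcal/mol at ωB97X-D/def2-SVP and 29.6 kcal/mol at PBE0-D3(BJ)/def2-TZVP. The blind forecast of 32.0 kcal/mol for the barrier in free energy (low modes after Grimme, 1 atm) above the reactant at its lowest located minimum at PBE0-D3(BJ)/def2-TZVP//B3LYP-D3(BJ)/def2-SVP in the gas phase was 2.4 kcal/mol too high. For steps of this kind the more reliable ωB97M-V/def2-TZVP puts the reaction energy about 7 kcal/mol lower than PBE0-D3(BJ)/def2-TZVP does, which would make it about +2 kcal/mol in free energy for this step.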